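For the step `s1c(ccc1)-c1[c:2]c(N(C[CH:5]=[CH2:4])C(=O)c2ccc(/N=N\c3ccc(N(C)C)cc3)cc2)c(O)cc1>>C(c1ccc(cc1)/N=N\c1ccc(N(C)C)cc1)(=O)N1C[CH:5][CH2:4][c:2]2c1c(ccc2-c1cccs1)O`, which bonds change, what do they look like at the saddle point, and how high is the barrier?

One new bond has to form, C4-C2, and no bond drawn in the reactant breaks. C4-C5 becomes a single bond. C2 is the ring carbon that carries the unpaired electron in the reactant as drawn. It stands between the ring carbon bearing the amide nitrogen and the ring carbon bearing the thiophene ring. C4 is the methylene end of the allyl group on that nitrogen. C5 is the inner alkene carbon, and it carries the unpaired electron in the product as drawn. The hydroxyl group sits on the other ring carbon next to the nitrogen-bearing one, and the azo unit is attached through the amide carbonyl. The change drawn is an attack of an aryl radical on an allyl group that makes a six-membered ring.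

How close do C4 and C2 stand at the saddle point, and how much has C4-C5 stretched there? The alkene unit carries C4-C5 measuring 1.32 Å at the reactant end of the path. Against that, the computation gives C4-C2 at 2.34 Å at the saddle point, beside a C4-C5 separation of 1.34 Å at the transition state.

How large is the barrier? Energies and geometries are those of a neural network potential, OrbMol v2. For the energies below, gas-phase electronic energy is meant, measured from the starting minimum. This step has a barrier that comes to 3.6 kcal/mol. One starting conformer lies behind the barrier.

Where does the step finish? The ring-closed structure has C4-C2 of length 1.51 Å at the product end of the path, beside C4-C5 measuring 1.49 Å at the product end. The step comes out with a reaction energy of -38.6 kcal/mol from the first minimum to the last. The potential was trained to match ωB97M-V with def2-TZVPD.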